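`c1(S(N2[C@H](Cc3c2cc(cc3)-c2cc(F)cc(OC(F)F)c2)[CH2:5][C:2](=[O:6])[N:3]2[CH2:1]CC(=O)[CH2:4]2)(=O)=O)cc(C(F)(F)F)ccc1`

Start with what stays the same on both sides of this step: every bond, the five-membered ring with its ketone, and the side chain that runs through C5 to the sulfonylated indoline. `c1(S(N2[C@H](Cc3c2cc(cc3)-c2cc(F)cc(OC(F)F)c2)[CH2:5][C:2](=[O:6])[N:3]2[CH2:1]CC(=O)[CH2:4]2)(=O)=O)cc(C(F)(F)F)ccc1` What moves, then? What happens here is a rotation about the carbon-nitrogen bond in a tertiary amide. The axis is C2-N3, which joins the carbonyl carbon C2, bearing O6 and C5, to the ring nitrogen N3, flanked by C1 and C4, with the ketone carbon bonded to C4. Coordinates and energies come from OrbMol v2, a neural network potential. Before you see its results, follow the forecast made from the drawing alone.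

The forecaster began with the nitrogen lone pair donating into the carbonyl, which gave C2-N3 its partial double bond. A five-membered ring kept the nitrogen almost flat and a good donor, but the ketone, one carbon away through C4, pulled electron density from it, and the gas phase offered no stabilisation of the polar flat form. The forecaster therefore put the barrier a little below that of a plain ring amide. At the transition state the forecaster pictured the ring roughly perpendicular to the amide plane and the nitrogen pyramidalised, with C2-N3 stretched almost to a single bond and held back by the electron-poor nitrogen. The two rotamers looked almost equal in bulk, differing only in which ring methylene faced O6 and which faced C5. Slightly acidic hydrogens on C4 promised a weak attraction to O6, partly offset by the ketone and amide dipoles, and the forecaster placed the end form slightly below the start.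

Now turn to the calculation. Gas-phase electronic energy is meant, counted from the starting minimum. An 18.9 kcal/mol barrier stands between the two forms. The path was traced from a single starting conformer. The second minimum sits 2.3 kcal/mol above the first, and you then face a return barrier of 16.6 kcal/mol. What happens along the axis? C2-N3 goes from 1.36 Å in the form it leaves to 1.44 Å in the transition structure and to 1.35 Å in the form it reaches. And at the nitrogen? The angle sum at N3 reads about 330° at the transition state, against 358° in the form it leaves and 359° in the form it reaches. Just one of the two ways over the top was computed. How do the neighbouring bonds read? In the form it leaves C2-O6 is 1.22 Å, at the transition state 1.20 Å, in the form it reaches 1.22 Å. C2-C5 runs from 1.52 Å in the form it leaves to 1.51 Å at the saddle point and to 1.52 Å in the form it reaches. The potential was trained to match ωB97M-V in def2-TZVPD. How does the turn run? In the form it leaves the torsion O6-C2-N3-C1 is about 15°, at the saddle point 61°, in the form it reaches about 175°. At the transition state the torsion O6-C2-N3-C4 comes to -57°; it is about 175° in the form it leaves and about 10° in the form it reaches. At the saddle point C1 and C4 straddle the carbonyl plane and lean toward O6. The side of O6 is held by C1 in the form it leaves and by C4 in the form it reaches. How did the forecast do? For the barrier the guess was 15.5 kcal/mol, 3.4 kcal/mol too low. For the end minus the start the guess stood at -0.3 kcal/mol, 2.6 kcal/mol too low. The guess of 1.44 Å for the axis at the transition state met the computed value.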